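`O=[S@@:4](c1ccccc1)[O:7][CH2:8][C:2]#[C:3]C1CC1`

The bond to make is C3-S4 and the bond to break is C8-O7, in the step `O=[S@@:4](c1ccccc1)[O:7][CH2:8][C:2]#[C:3]C1CC1>>O=[S@@:4](c1ccccc1)(=[O:7])[C:3](C1CC1)=[C:2]=[CH2:8]`. As drawn, from left to right, this step is a [2,3] rearrangement of a propargyl sulfinate to an allenyl sulfone. Read along the chain of the reactant: S4 carries a phenyl ring, a doubly bonded oxygen and O7; O7 is joined to the methylene carbon C8; C8 is joined to C2; and C2 is triply bonded to C3, which bears the cyclopropyl ring. In the product, S4 is joined to C3 and holds two doubly bonded oxygens, and C3 keeps its cyclopropyl ring at one end of a chain of cumulated double bonds that runs through C2 to the methylene end C8. The drawing also asks that O7-S4 rises to a double bond, C2-C8 rises to a double bond, and C3-C2 drops to a double bond.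

For what comes next, bond orders are Wiberg bond orders in the IAO basis and charges are IAO charges, at B3LYP-D3(BJ)/def2-SVP. What has to be known? How stretched are the two reacting bonds at the saddle point, and does one of them run further along? Where does that point lie between the two ends? Where does the charge go as oxygen leaves carbon? How high is the climb, and where does the step end?

Take the distances. The path opens with C8-O7 measuring 1.43 Å at the reactant end of the path. At the transition state the reacting atoms form a ring of five atoms, and the optimised structure has C3-S4 at 2.37 Å and C8-O7 at 1.96 Å at the transition state. The path closes with C3-S4 measuring 1.82 Å at the product end of the path.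

Lengths alone leave the progress of each bond open. The new bond stands at a C3-S4 bond order of 0.27 at the transition state, and the old one at a C8-O7 bond order of 0.42. In terms of progress, C3-S4 has covered 37% of the way to its product bond order, while C8-O7 has covered 55% of the way to its product bond order. Which of the two has come further? C8-O7 is further along than C3-S4 at the transition state. Over both bonds, the two forming and breaking bonds have made 46% of their change in bond order on average at the transition state, and the transition state is central. The neighbouring bonds show a C2-C8 bond order of 1.44 at the transition state, an O7-S4 bond order of 0.99 and a C3-C2 bond order of 2.27. As for the course of the path, the path has a single stage.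

Now the charge. The calculation starts from O7 with a charge of -0.56 e at the reactant end of the path and S4 with a charge of 1.23 e. The saddle point has O7 with a charge of -0.72 e at the transition state and S4 with a charge of 1.48 e.

What does the step cost? Energies are given in electronic energy at ωB97M-V/def2-TZVP//B3LYP-D3(BJ)/def2-SVP in the gas phase and a barrier is counted from the reactant at its lowest located minimum, unless something else is named. The climb comes out as a barrier that comes to 32.5 kcal/mol in electronic energy above the reactant at its lowest located minimum at ωB97M-V/def2-TZVP//B3LYP-D3(BJ)/def2-SVP in the gas phase. The step ends with a reaction energy of -13.6 kcal/mol in electronic energy between the reactant and the product, each at its lowest located minimum at ωB97M-V/def2-TZVP//B3LYP-D3(BJ)/def2-SVP in the gas phase.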